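Look at the reacting atoms in `CC/[N:5]=[CH:7]/[O:9][C:8](C)=O>>CC[N:5]([CH:7]=[O:9])[C:8](C)=O` and tell me what you see on them: N5 carries an ethyl group, C7 carries a hydrogen, and C8 carries a methyl group and a carbonyl oxygen. The step drawn here, read from left to right, is a Mumm rearrangement. What is the molecule on the left? It is an open chain in which N5 is double-bonded to C7, and O9 links C7 to the acetyl carbon C8. And the molecule on the right? There you have N5 bonded to three carbons: that of the ethyl group, the formyl carbon C7 and the acetyl carbon C8. Which bonds change? The new bond is N5-C8, and O9-C8 is lost: C8 passes from O9 to N5. C7-O9 rises to a double bond, and C7-N5 drops to a single bond. O9 is then the oxygen of the formyl group. One set of geometries, optimised at B3LYP-D3(BJ)/def2-SVP, serves both levels; electronic energies in the gas phase are used throughout; reaction energies are differences between the reactant and the product, each at its lowest located minimum. This step's reaction energy is -16.2 kcal/mol at B3LYP/def2-SVP and -18.9 kcal/mol at B3LYP-D3(BJ)/def2-SVP: the reaction energy shifts by -2.7 kcal/mol. Within the class, over 147 counted steps, the shift has a median of -2.5 kcal/mol, eight of ten from -3.3 kcal/mol to -1.1 kcal/mol; this step, one of those counted, lies inside that span. Given a further step of the class, the estimate of the reaction energy at B3LYP-D3(BJ)/def2-SVP is the value at B3LYP/def2-SVP less 2.5 kcal/mol, with a margin of 1.4 kcal/mol (how far that span reaches from its median); that margin is on the change of level alone. Worked on this step, -16.2 kcal/mol less 2.5 kcal/mol makes -18.7 kcal/mol; the calculation at B3LYP-D3(BJ)/def2-SVP has -18.9 kcal/mol; the two values lie 0.2 kcal/mol apart, inside the margin.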